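The reaction as drawn is `C[C@H](COC(=O)c1ccccn1)[C@H]1CC[C@H]2[C@@H]([OH:2])CCC[C@]12C.Cn1cc[n+:6]([C:5](C)=O)c1.CC(C)[C:4](=O)[O-:9]>>C[C@H](COC(=O)c1ccccn1)[C@H]1CC[C@H]2[C@@H]([O:2][C:5](C)=O)CCC[C@]12C.CC(C)[C:4](=O)[OH:9].Cn1cc[n:6]c1`. The substrate bears a secondary hydroxyl group, O2-H2, on its ring system and an ester at the end of its side chain. The acetyl methylimidazolium carries a formal positive charge, and its acetyl carbon C5 is bonded to the ring nitrogen N6. The isobutyrate carries a formal negative charge on O9, which is bonded to C4. On the right of the arrow, O2 is bonded to C5 in an acetate ester, the former H2 sits on O9 in a neutral acid, and N6 belongs to neutral methylimidazole. O2-C5 and H2-O9 form, while C5-N6 and O2-H2 break. In kind, the step is an acyl transfer from an acyl imidazolium ion to an alcohol, with a carboxylate taking the proton.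

The forecaster was given the structures, the bonds that change, the method and what was asked, but no number. The forecaster pictured a single event with a tetrahedral-like geometry at C5. The forecaster reasoned that charge attraction would strongly stabilise a tight ion pair in the gas phase, and that this would raise the barrier. Against this, the acyl azolium should be a very reactive acyl donor, and the imidazole should be an excellent neutral leaving group. The ring fusion near the alcohol should add a cost of its own. From these arguments the forecaster inferred a value for the barrier.

The forecaster reasoned that O2 would need considerable basic assistance to become nucleophilic. A carboxylate should be a strong base in the gas phase, so the proton should have moved largely onto O9 in the transition structure. H2-O9 should therefore be close to a normal hydroxyl bond. C5-N6 should be noticeably stretched as C5 pyramidalizes. The forecaster reasoned that this bond would not be fully broken, because expulsion of the leaving group should come only once the new oxygen-carbon bond forms.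

Behind the coordinates and energies stands OrbMol v2, which is a neural network potential. The potential stands in for ωB97M-V/def2-TZVPD. A small network taught on related steps at the potential's target DFT level corrected the electronic energies. Gas-phase electronic energy is meant, counted from the minimum on the reactant side; in that minimum the molecules lie together as one complex. The energy balance of the step is an energy change of -18.3 kcal/mol between the minima at either end, with the products still together as one complex. This step has an activation barrier of 9.3 kcal/mol. The blind guess of 10.0 kcal/mol for the barrier turned out 0.7 kcal/mol too high. One conformer and arrangement of the partners was followed, and a lower one may exist.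

Now the geometry, beginning with the new carbon-oxygen bond. The optimised structures have O2-C5 at 1.86 Å in the transition state and O2-C5 at 1.37 Å at the product end. Wiberg bond orders stem from GFN2-xTB. The computed saddle point carries O2-C5 with a bond order of 0.40 in the transition state, O2-H2 with a bond order of 0.43 and H2-O9 with a bond order of 0.39. The carboxylate of the isobutyrate shows C4-O9 with a bond order of 1.34.

The proton comes next. The calculation returns O2-H2 of length 0.99 Å at the reactant end, and the saddle point pairs O2-H2 at 1.18 Å at the transition state with an H2-O9 distance of 1.24 Å at the saddle. The guess of 1.08 Å for H2-O9 was 0.16 Å too short.

The leaving group remains. The acetyl carbon and the ring nitrogen show C5-N6 with a bond order of 0.80. Their computed distances are C5-N6 at 1.45 Å at the reactant end and C5-N6 at 1.53 Å in the transition structure. As for this bond, the forecast of 1.75 Å for C5-N6 ended up 0.22 Å too long. Zero-point energy is not part of the electronic energies, and a hydrogen moves in this step. The path ends with the imidazole off the carbon, and a shallow adduct in between cannot be ruled out at the reference level.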